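Look at the structures as drawn before you think about any energy. The reactant `N[CH:3]=[N+:4]=[CH:9][NH:6][O-:7]` is an open chain. At one end an amino group sits on C3. C3 is drawn with a double bond to N4, N4 carries a formal positive charge and is drawn with another double bond to C9. C9 bears one hydrogen and is joined to N6, which carries a hydrogen of its own and the oxygen O7 with its formal negative charge. So the two formal charges stand in one molecule, the positive one in the middle of the chain and the negative one at its end.

What does the product show? In `N[CH:3]1[O:7][NH:6][CH:9]=[N:4]1` the oxygen is joined to the carbon that bears the amino group, and both formal charges are gone. The bond C3-O7 forms. The bond C3-N4 drops to a single bond. Count the atoms of the drawn product ring with me: C3, O7, N6, C9, N4, which makes five. At the saddle point the reacting atoms likewise form a ring of five atoms.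

Now you need an energy, and an energy needs a convention. Here it is, said once: the level is B3LYP-D3(BJ)/def2-SVP in the gas phase and the energies are given in electronic energy, unless something else is named; a barrier is counted from the minimum at the reactant end of the path.

How high is the climb from the open chain to this saddle point? At the level that supplied the geometries the calculation finds a barrier in electronic energy above the minimum at the reactant end of the path at B3LYP-D3(BJ)/def2-SVP in the gas phase that comes to 19.7 kcal/mol. And where does the ring lie against the chain? Between the two minima there is a 6.1 kcal/mol reaction energy in electronic energy between the minima at the two ends of the path at B3LYP-D3(BJ)/def2-SVP in the gas phase.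

What does the dispersion term contribute? Take it away on the same optimised structures and you have a barrier in electronic energy above the minimum at the reactant end of the path at B3LYP/def2-SVP//B3LYP-D3(BJ)/def2-SVP in the gas phase that comes to 19.8 kcal/mol. As for the difference, at B3LYP-D3(BJ)/def2-SVP, in electronic energy, the D3(BJ) dispersion term moves the barrier, counted from the minimum at the reactant end of the path, by 0.1 kcal/mol, which counts as about the same. For the chain and the ring these single points give a 5.8 kcal/mol reaction energy in electronic energy between the minima at the two ends of the path at B3LYP/def2-SVP//B3LYP-D3(BJ)/def2-SVP in the gas phase.

Now change the level altogether while keeping those structures. What becomes of the barrier? The single points yield a barrier in electronic energy above the minimum at the reactant end of the path at M06-2X/def2-TZVP//B3LYP-D3(BJ)/def2-SVP in the gas phase that comes to 18.1 kcal/mol. Set against B3LYP-D3(BJ)/def2-SVP, M06-2X/def2-TZVP//B3LYP-D3(BJ)/def2-SVP lowers the barrier, counted from the minimum at the reactant end of the path, by 1.6 kcal/mol, both in electronic energy in the gas phase. For the two ends of the path you now read a -2.5 kcal/mol reaction energy in electronic energy between the minima at the two ends of the path at M06-2X/def2-TZVP//B3LYP-D3(BJ)/def2-SVP in the gas phase; note the sign.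

One level remains. Its single points return a barrier in electronic energy above the minimum at the reactant end of the path at ωB97M-V/def2-TZVP//B3LYP-D3(BJ)/def2-SVP in the gas phase that comes to 16.3 kcal/mol. For the chain and the ring it has a -3.8 kcal/mol reaction energy in electronic energy between the minima at the two ends of the path at ωB97M-V/def2-TZVP//B3LYP-D3(BJ)/def2-SVP in the gas phase. How does its barrier stand against the one you started from? Set against B3LYP-D3(BJ)/def2-SVP, ωB97M-V/def2-TZVP//B3LYP-D3(BJ)/def2-SVP lowers the barrier, counted from the minimum at the reactant end of the path, by 3.4 kcal/mol, both in electronic energy in the gas phase.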